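Both paths start from the same two molecules, the nitro-substituted diene `O=[N+]([O-])/[CH:6]=[CH:3]/[CH:2]=[CH2:5]` and the cyclic anhydride `O=C1OC(=O)[CH:1]=[CH:4]1`. The diene is a chain of four carbons, C6, C3, C2 and C5, with the nitro group on C6 and a plain methylene end at C5. The anhydride is a five-membered ring whose carbon-carbon double bond joins C1 and C4.

The bond changes can be read straight off the drawings, and they are the same on both paths. C5-C4 forms and C6-C1 forms. C2-C3 rises to a double bond. C5-C2 drops to a single bond, C3-C6 drops to a single bond, and C4-C1 drops to a single bond. The result is a cyclohexene fused to the anhydride ring, with the nitro group on the carbon next to the ring fusion. In each transition state the reacting atoms form a ring of six atoms.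

With the same bonds in play, the fork lies in the name of the approach and in the configuration at C6 of the product. The endo path gives `O=C1OC(=O)[C@H]2CC=C[C@@H]([N+](=O)[O-])[C@@H]12`. The exo path gives `O=C1OC(=O)[C@H]2CC=C[C@H]([N+](=O)[O-])[C@@H]12`. The two products differ only at the carbon that bears the nitro group.

The diene has two unlike ends. Does one of the two new bonds close before the other? How far has each transition state come along the way to product? How high is each barrier, and how wide is the gap between them?

Take the endo path to its saddle point. In the optimised structure, C5-C4 at the endo transition state, 2.21 Å, is shorter than C6-C1, 2.27 Å. A distance alone is only one way of judging progress, and for the other, by bond order is meant the Wiberg bond order in the IAO basis, at B3LYP-D3(BJ)/def2-SVP. Judged that way, C5-C4 and C6-C1 are about equally far along at the endo transition state.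

Now the exo path and the same two questions. Here C6-C1 at the exo transition state, 2.28 Å, is longer than C5-C4, 2.24 Å. On bond orders, at the exo transition state, C5-C4 and C6-C1 are about equally far along.

Set side by side, the two paths are about the same in the C6-C1 distance, the share of its change in bond order that C5-C4 has made and the share of its change in bond order that C6-C1 has made, all at the transition state. As for the position along the path, the transition state is early in both paths.

What a synthetic chemist wants next is the energies. For these, energies are given in electronic energy at ωB97M-V/def2-TZVP//B3LYP-D3(BJ)/def2-SVP in the gas phase, unless something else is named, and a barrier is counted from the separated molecules.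

The product side comes before the barriers. According to the calculation, the reaction energy in electronic energy between the separate, relaxed molecules of the two sides at ωB97M-V/def2-TZVP//B3LYP-D3(BJ)/def2-SVP in the gas phase on the endo path, -45.5 kcal/mol, is higher than that on the exo path, -46.9 kcal/mol.

Now the barriers, which the calculation has in two versions. In one of them, the barrier in electronic energy above the separated molecules at B3LYP-D3(BJ)/def2-SVP in the gas phase on the endo path, 8.6 kcal/mol, is lower than that on the exo path, 11.5 kcal/mol.

Then comes the other version of the same two barriers. The computed result is that from the exo path to the endo path the barrier in electronic energy above the separated molecules at ωB97M-V/def2-TZVP//B3LYP-D3(BJ)/def2-SVP in the gas phase goes down by 2.8 kcal/mol, from 18.6 kcal/mol to 15.8 kcal/mol.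

On these barriers, the endo path is favoured over the exo path, of the paths computed.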